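Let us start with what is drawn. The reactant `O=C1[CH2:3][CH2:1]OC1` is a five-membered ring holding one oxygen atom and one carbonyl group. C1 sits next to the ring oxygen and carries H1. C3 is its neighbour, sits next to the carbonyl carbon and carries H3. Written with labels, the step is `O=C1CO[CH2:1][CH2:3]1>>[H][H].O=C1CO[CH:1]=[CH:3]1`. Two bonds break, C3-H3 and C1-H1. One bond, H3-H1, forms. In the drawn product `O=C1[CH:3]=[CH:1]OC1` the bond C3-C1 rises to a double bond, and the second product is `[H][H]`. The reacting atoms C1, C3, H3 and H1 form a ring of four atoms at the transition state.

What would we say with only the whiteboard in front of us? A forecaster who saw nothing but the structures reasoned that two strong bonds to hydrogen would have to be given up before the new bonds pay anything back. It reasoned that the four-membered arrangement would give the two hydrogens poor overlap, so it expected a very costly step. The forecaster argued that the ring oxygen could support hydride-like departure of H1, and that the carbonyl group would make H3 proton-like. It expected the conjugated product to bring the cost down somewhat from the unactivated case. The forecaster inferred that the two bonds to hydrogen would be unequal, so that C3-H3 would stretch ahead of the contact between H3 and H1. It expected a late transition state for a strongly uphill step. It also expected a single smooth passage, with no hidden intermediate.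

Now we walk along the path, and we fix our conventions at the outset: the level is B3LYP-D3(BJ)/def2-SVP in the gas phase and the energies are given in electronic energy, unless something else is named; a barrier is counted from the minimum at the reactant end of the path. Also, bond orders are Wiberg bond orders in the IAO basis.

We begin near the reactant end and look at where the two hydrogens stand relative to each other and to their carbons. In the calculation, at 8% of the stretch of the path in which the bonds change the electronic energy at B3LYP-D3(BJ)/def2-SVP in the gas phase is 52.1 kcal/mol above the minimum at the reactant end of the path, with H3-H1 at 1.50 Å (bond order 0.00), C3-H3 at 1.16 Å (0.78), C1-H1 at 1.25 Å (0.88).

Next we ask how high the top is. The computed path has a barrier of 94.9 kcal/mol in electronic energy above the minimum at the reactant end of the path at B3LYP-D3(BJ)/def2-SVP in the gas phase. A single-point energy on the same geometry yields a barrier of 99.1 kcal/mol in electronic energy above the minimum at the reactant end of the path at ωB97M-V/def2-TZVP//B3LYP-D3(BJ)/def2-SVP in the gas phase. For the height, then: the blind forecast of 104.0 kcal/mol for the barrier in electronic energy above the minimum at the reactant end of the path at B3LYP-D3(BJ)/def2-SVP in the gas phase lies 9.1 kcal/mol over the calculated value.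

Where on the path does that top sit? The transition state lies at 47% of the stretch of the path in which the bonds change. On its position, the blind forecast that the transition state would be late does not hold: judged by how far the bond changes have come, the transition state is central.

Which of the bonds has moved how far there? We can say that at the transition state, C3-H3 is further along than H3-H1, and that at the transition state, C1-H1 is further along than H3-H1. Turning to the sequence along the whole path: the blind forecast that C3-H3 would change before H3-H1 along the path has the numbers leaning in its favour: they put C3-H3 ahead, though not by enough on every measure for a firm call.

Past the top we look at the four atoms once again, this time on the product side, with an eye on the distance between the two hydrogens and on what is left of their bonds to carbon. The optimised path shows that at 72% of the stretch of the path in which the bonds change the electronic energy at B3LYP-D3(BJ)/def2-SVP in the gas phase is 76.7 kcal/mol above the minimum at the reactant end of the path, with H3-H1 at 0.82 Å (bond order 0.66), C3-H3 at 1.78 Å (0.02), C1-H1 at 1.71 Å (0.08).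

The remaining question is how many stages the passage has. The blind forecast that the path would run in one stage holds: along the path the bonds change in one stage.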